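`O=[C:6]1[CH2:7][C@:9](c2ccccc2)(c2ccccc2F)[O:4]1>>O=[C:6]=[O:4].Fc1ccccc1[C:9](c1ccccc1)=[CH2:7]`

`O=[C:6]1[CH2:7][C@:9](c2ccccc2)(C2CCC2)[O:4]1>>O=[C:6]=[O:4].c1ccc([C:9](C2CCC2)=[CH2:7])cc1`

The two reactions drawn here belong to one class: read from left to right, each is a loss of carbon dioxide from a beta-lactone ([2+2] cycloreversion to an alkene).

Common to both reactions is the core of the reactant: a four-membered lactone ring with a carbonyl oxygen outside the ring. Its ring atoms run from the carbonyl carbon C6 to the methylene carbon C7, on to the quaternary carbon C9, then to the ring oxygen O4, which closes back onto C6. In the 2-fluorophenyl member and in the cyclobutyl member alike, C9 carries a phenyl group. In each reaction two bonds break, C7-C6 and C9-O4, so the ring comes apart into two molecules. No bond forms between atoms that stand apart in the reactant. The C7-C9 bond rises to a double bond, and the O4-C6 bond rises to a double bond.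

The one group that is changed is the second substituent on C9, an atom at one end of the breaking C9-O4 bond. In the 2-fluorophenyl member this substituent is a benzene ring with a fluorine atom on the ring carbon next to the one bonded to C9. The cyclobutyl group is a saturated ring of four carbon atoms. In the cyclobutyl member, one of those ring carbons is bonded to C9. The products of each reaction are carbon dioxide, built from C6, O4 and the carbonyl oxygen, and an alkene in which C7 is a terminal methylene and C9 carries the phenyl group and the changed group.

One set of geometries, from B3LYP-D3(BJ)/def2-SVP, serves both levels; no lower barrier is named where the two lie within 1.0 kcal/mol; the two barriers have one kind of zero: the reactant at its lowest located minimum; the barriers are told in electronic energy, in the gas phase.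

The 2-fluorophenyl member comes to a barrier of 29.7 kcal/mol at B3LYP-D3(BJ)/def2-SVP, the cyclobutyl member to one of 32.0 kcal/mol: the two lie 2.3 kcal/mol apart, and the 2-fluorophenyl member has the lower barrier.

At B3LYP-D3(BJ)/def2-TZVP one finds a barrier of 25.3 kcal/mol for the 2-fluorophenyl member and of 27.8 kcal/mol for the cyclobutyl member; the gap is 2.5 kcal/mol, and the lower barrier is the 2-fluorophenyl member's.

Going from B3LYP-D3(BJ)/def2-SVP to B3LYP-D3(BJ)/def2-TZVP, the barrier of the 2-fluorophenyl member moves by -4.4 kcal/mol, that of the cyclobutyl member by -4.2 kcal/mol; taken as the cyclobutyl member's barrier less the 2-fluorophenyl member's, the gap is +2.3 kcal/mol at B3LYP-D3(BJ)/def2-SVP and +2.5 kcal/mol at B3LYP-D3(BJ)/def2-TZVP, a move of 0.2 kcal/mol.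

Over 196 counted pairs, made of 106 reactions of this class, the sizes of the moves have these medians: 3.4 kcal/mol for a barrier, 0.5 kcal/mol for a gap; for eight of ten gaps the move is 1.0 kcal/mol or less; the order that is called at B3LYP-D3(BJ)/def2-SVP, in 151 pairs, stands at B3LYP-D3(BJ)/def2-TZVP in 140, is turned round in none and is too close to call in 11; this pair is among those counted.

For a further pair of this class, take the gap at B3LYP-D3(BJ)/def2-SVP as the estimate of the gap at B3LYP-D3(BJ)/def2-TZVP, usually to within 1.0 kcal/mol; against a gap's 0.5 kcal/mol, a barrier's own median move is 3.4 kcal/mol: twice as much or more; these numbers are on the change of level alone, not on how true either level is.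

This pair's own move of the gap, 0.2 kcal/mol, lies within the 1.0 kcal/mol of eight in ten; the 2-fluorophenyl member has the lower barrier at B3LYP-D3(BJ)/def2-SVP and at B3LYP-D3(BJ)/def2-TZVP alike: the order holds.

How often such an estimate holds was counted on some computed cases of the class; for further cases it may hold less often.

With the geometries unchanged, a better level, ωB97M-V/def2-TZVP, gives barriers of 36.8 kcal/mol for the 2-fluorophenyl member and 37.8 kcal/mol for the cyclobutyl member. By those values the two barriers are too close to rank.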